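Hydrogen member: `Fc1cc(F)cc([C:6]([CH:4]=[C:10]=[O:2])=[O:1])c1.[CH2:8]=[O:5]>>Fc1cc(F)cc([C:6]2=[CH:4][C:10](=[O:2])[O:5][CH2:8][O:1]2)c1`

Methyl member: `Fc1cc(F)cc([C:6]([CH:4]=[C:10]=[O:2])=[O:1])c1.C[CH:8]=[O:5]>>C[C@H:8]1[O:1][C:6](c2cc(F)cc(F)c2)=[CH:4][C:10](=[O:2])[O:5]1`

One class holds both reactions shown: taken from left to right as drawn, either one is a [4+2] cycloaddition of an alpha-oxoketene with a carbonyl compound to a 1,3-dioxin-4-one.

Common to the hydrogen member and the methyl member is the alpha-oxoketene on the left-hand side: a difluorophenyl ring on C6, C6 double-bonded to O1 and singly bonded to C4, and C4 double-bonded to C10, which carries O2 as the ketene oxygen. Its partner on the left-hand side is a carbonyl compound with C8 double-bonded to O5: formaldehyde in the hydrogen member, acetaldehyde in the methyl member. The right-hand side of each reaction is one molecule, built around a six-membered ring. In ring order the atoms are C6, C4, C10, O5, C8 and O1, with O1 closing back onto C6. In both reactions, two bonds form: O1-C8 and C10-O5. Of the bonds already there, O1-C6 drops to a single bond, C4-C10 drops to a single bond, and C8-O5 drops to a single bond, while C6-C4 rises to a double bond. The one group that changes sits on C8: a hydrogen in the hydrogen member, a methyl group in the methyl member. C8 is an atom whose bonds change, and the group stands directly on it on both sides: at left on the carbonyl carbon, at right on the ring carbon between O1 and O5.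

The reaction energies compared are electronic ones, for the gas phase; lower means more negative or less positive, and a lower member is named only where the two differ by more than 1.0 kcal/mol; reactants and products keep the structures optimised at B3LYP-D3(BJ)/def2-SVP, at whichever level their energy is computed; either member's reaction energy is a difference between the separate, relaxed molecules of the two sides: right-hand side less left-hand side.

At M06-2X/def2-TZVP, -37.6 kcal/mol is computed as the reaction energy of the hydrogen member, -35.0 kcal/mol as that of the methyl member; the two differ by 2.6 kcal/mol, with the hydrogen member the lower.

Taken at ωB97M-V/def2-TZVP, the reaction energy is -34.7 kcal/mol in the hydrogen member's case and -32.8 kcal/mol in the methyl member's: a difference of 1.9 kcal/mol, and the hydrogen member lies lower.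

The difference, the methyl member's reaction energy less the hydrogen member's, is itself a reaction energy: that of a formal exchange, the methyl member's reaction run forwards and the hydrogen member's run backwards.

As the level changes, the hydrogen member's reaction energy shifts by +2.9 kcal/mol, the methyl member's by +2.2 kcal/mol; the difference reads +2.6 kcal/mol at M06-2X/def2-TZVP and +1.9 kcal/mol at ωB97M-V/def2-TZVP and so changes by 0.7 kcal/mol.

For this class the count runs over 824 pairs, which draw on 468 reactions: this change of level shifts a reaction energy by 1.9 kcal/mol and the difference within a pair by 0.3 kcal/mol, median sizes; in eight pairs out of ten the difference changes by at most 0.5 kcal/mol; ranking is possible at M06-2X/def2-TZVP for 567 pairs: at ωB97M-V/def2-TZVP the ranking comes out the same in 527, opposite in none, too close to call in 40; that count includes this pair.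

If the pair is a new one of this class, carry the difference at M06-2X/def2-TZVP over unchanged; eight times out of ten the difference at ωB97M-V/def2-TZVP lies within 0.5 kcal/mol of that; of the 567 ranked pairs the ranking survives in 527; single reaction energies are shifted at least twice as much, 1.9 kcal/mol against 0.3 kcal/mol in the median; what is measured is the change of level, not the error of either level.

Carried over unchanged, this pair's difference would be off by 0.7 kcal/mol, outside the 0.5 kcal/mol allowed; the hydrogen member stays the lower member, at M06-2X/def2-TZVP and at ωB97M-V/def2-TZVP.

How often such an estimate holds was counted on some computed cases of the class; for further cases it may hold less often.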